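Trust nothing that is not drawn, and start at the reactant end: `CCC[C:4]#[N+:5][S-:2].COC[CH:9]=[CH2:6]>>CCC[C:4]1=[N:5][S:2][CH2:6][C@@H:9]1COC`. The left-hand partner, `CCC[C:4]#[N+:5][S-:2]`, has a chain of three carbons on C4, a triple bond from C4 to N5, and then S2; N5 carries the formal positive charge and S2 the formal negative one. The other partner, `[CH2:6]=[CH:9]COC`, has a double bond between C9 and C6, with C6 a methylene end and C9 bearing a methoxymethyl group. At this end of the path C4 has no bond to C9, and S2 has no bond to C6.

The right-hand side, `CCC[C:4]1=[N:5][S:2][CH2:6][C@@H:9]1COC`, holds a five-membered ring with sulfur and nitrogen side by side. C4 and S2 are the two ends of the unit C4, N5, S2; C9 and C6 are the two ends of the double bond. The labels say which end goes to which: C4-C9 forms, and S2-C6 forms. C9-C6 drops to a single bond. C4-N5 is drawn triple on the left and double on the right. The chain on C4 and the methoxymethyl group on C9 are carried along in the drawing. The step drawn here, read from left to right, is a 1,3-dipolar cycloaddition of a nitrile sulfide to an alkene.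

A sceptic watches two pairs of atoms here: C4 with C9, and S2 with C6. Each distance has to be shown at a named point of the path, and each height has to come with its reference. The bond orders are of Wiberg's kind, in the IAO basis. Energies are given in electronic energy at B3LYP-D3(BJ)/def2-SVP in the gas phase, unless something else is named, and a barrier is counted from the complex of the two partners.

Where do C4 and C9, and S2 and C6, stand near the start of the stretch in which the bonds change? At 1% of the stretch of the path in which the bonds change the electronic energy at B3LYP-D3(BJ)/def2-SVP in the gas phase is 7.8 kcal/mol above the complex of the two partners, with C4-C9 at 2.72 Å (bond order 0.04), S2-C6 at 3.01 Å (0.07).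

Where on that stretch does the transition state lie? The transition state lies at 39% of the stretch of the path in which the bonds change. How far have the changes in C4-C9 and S2-C6 come at that saddle point? Judged by how far the bond changes have come, the transition state is early. And how high is it? The calculation gives a barrier in electronic energy above the complex of the two partners at B3LYP-D3(BJ)/def2-SVP in the gas phase that comes to 13.9 kcal/mol. Right beside it stands a barrier in electronic energy above the complex of the two partners at ωB97M-V/def2-TZVP//B3LYP-D3(BJ)/def2-SVP in the gas phase that comes to 16.7 kcal/mol. The path has a single stage.

What do C4-C9 and S2-C6 show once the saddle point is passed? At 76% of the stretch of the path in which the bonds change the electronic energy at B3LYP-D3(BJ)/def2-SVP in the gas phase is 5.4 kcal/mol below the complex of the two partners, with C4-C9 at 1.76 Å (bond order 0.82), S2-C6 at 2.36 Å (0.75). The point at 76% of that stretch is not the path's end: its energy stands 29.0 kcal/mol above the minimum at the product end of the path. The step comes with a reaction energy of -34.4 kcal/mol in electronic energy between the minima at the two ends of the path at B3LYP-D3(BJ)/def2-SVP in the gas phase. With the geometries unchanged, a better level, ωB97M-V/def2-TZVP, gives this step a reaction energy of -43.0 kcal/mol.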